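The bonds to be made and broken can be read off the reaction as drawn, `CC[CH:4]=[C:6]=O.CCC(C)=[C:3]=[O:8]>>CC/C(C)=[C:3]1/[C@@H:4](CC)[C:6](=O)[O:8]1`. C4-C3 and C6-O8 are the two new bonds. C4-C6 drops to a single bond, and C3-O8 drops to a single bond as well. In the drawn product, C4 carries the ethyl group and a hydrogen, and C6 keeps its own oxygen as a carbonyl group. C3 keeps its double bond to the carbon that bears the ethyl and methyl groups, and this double bond now stands outside the ring. That ring has four atoms: C3, C4, C6 and O8.

As drawn, from left to right, this step is a [2+2] cycloaddition of two ketenes to a 4-alkylidene beta-lactone (the diketene type).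

The saddle point and the minima on both sides were optimised at B3LYP-D3(BJ)/def2-SVP, and every other level taken up below is a single point on those structures. Two questions stand open. How high is the barrier above the two separated ketenes, and how far does that number differ from level to level? And what is the reaction energy at each of these levels?

What follows is electronic energy at B3LYP-D3(BJ)/def2-SVP in the gas phase wherever nothing else is named, with each barrier counted from the separated molecules. For the saddle point the calculation finds a 16.7 kcal/mol barrier in electronic energy above the separated molecules at B3LYP-D3(BJ)/def2-SVP in the gas phase. From the two separate ketenes to the drawn product, the computed change is a -34.5 kcal/mol reaction energy in electronic energy between the separate, relaxed molecules of the two sides at B3LYP-D3(BJ)/def2-SVP in the gas phase.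

Next comes B3LYP-D3(BJ)/6-31G(d), which keeps the functional of the geometry's level and takes a different basis set. This single point gives a 15.6 kcal/mol barrier in electronic energy above the separated molecules at B3LYP-D3(BJ)/6-31G(d)//B3LYP-D3(BJ)/def2-SVP in the gas phase. For the reaction as a whole it gives a -36.0 kcal/mol reaction energy in electronic energy between the separate, relaxed molecules of the two sides at B3LYP-D3(BJ)/6-31G(d)//B3LYP-D3(BJ)/def2-SVP in the gas phase. How far is that barrier from the starting number? In electronic energy in the gas phase, the change from B3LYP-D3(BJ)/def2-SVP to B3LYP-D3(BJ)/6-31G(d)//B3LYP-D3(BJ)/def2-SVP lowers the barrier, counted from the separated molecules, by 1.1 kcal/mol.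

The next single point takes a different functional and a different basis set. Here the saddle point stands at a 20.3 kcal/mol barrier in electronic energy above the separated molecules at M06-2X/6-311+G(d,p)//B3LYP-D3(BJ)/def2-SVP in the gas phase. The two sides of the reaction are separated by a -33.3 kcal/mol reaction energy in electronic energy between the separate, relaxed molecules of the two sides at M06-2X/6-311+G(d,p)//B3LYP-D3(BJ)/def2-SVP in the gas phase. The shift of the barrier comes next. In electronic energy in the gas phase, the change from B3LYP-D3(BJ)/def2-SVP to M06-2X/6-311+G(d,p)//B3LYP-D3(BJ)/def2-SVP raises the barrier, counted from the separated molecules, by 3.6 kcal/mol.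

The last single point keeps that basis set and takes another functional. It gives a 20.0 kcal/mol barrier in electronic energy above the separated molecules at ωB97X-D/6-311+G(d,p)//B3LYP-D3(BJ)/def2-SVP in the gas phase. The reaction itself comes out at a -34.6 kcal/mol reaction energy in electronic energy between the separate, relaxed molecules of the two sides at ωB97X-D/6-311+G(d,p)//B3LYP-D3(BJ)/def2-SVP in the gas phase. And the shift for this last level? In electronic energy in the gas phase, the change from B3LYP-D3(BJ)/def2-SVP to ωB97X-D/6-311+G(d,p)//B3LYP-D3(BJ)/def2-SVP raises the barrier, counted from the separated molecules, by 3.3 kcal/mol.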